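Start at the reactant end of the path, where every bond still stands as drawn on the left of this scheme: `C/[N+:3]([CH2-:2])=[CH:5]\C#N.C1CC1[CH:6]=[CH2:1]>>C[N:3]1[CH2:2][C@H:6](C2CC2)[CH2:1][C@H:5]1C#N`. As drawn, from left to right, this step is a 1,3-dipolar cycloaddition of an azomethine ylide to an alkene.

Take the left side molecule by molecule. The ylide is `C/[N+:3]([CH2-:2])=[CH:5]\C#N`. Its nitrogen, N3, carries a formal plus charge and has three carbon neighbours: a methyl group, the methylene carbon C2, and C5. C2 is drawn with the formal minus charge and two hydrogens. C5 is joined to N3 by the double bond of the drawing, and it carries one hydrogen and a cyano group. The two carbon ends of this molecule therefore differ as drawn: one is a plain methylene, the other bears the cyano group.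

The alkene is `C1CC1[CH:6]=[CH2:1]`, vinylcyclopropane. Its double bond runs between C1 and C6. C1 is a terminal methylene with two hydrogens. C6 carries one hydrogen and a cyclopropyl group, a three-membered ring attached through one of its carbons. That ring comes through unopened, and none of its bonds stands among those that change.

Now read the right side: `C[N:3]1[CH2:2][C@H:6](C2CC2)[CH2:1][C@H:5]1C#N`. Each carbon end of the ylide has picked up one end of the alkene. C5-C1 forms, a new bond between the carbon with the cyano group and the terminal methylene of the alkene. C2-C6 forms, a new bond between the methylene of the ylide and the carbon with the cyclopropyl group. C1-C6 drops to a single bond, and so does N3-C5. Two bonds form, and as drawn nothing breaks. The atoms N3, C2, C6, C1 and C5, in that order, now make up a five-membered ring, a pyrrolidine.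

The groups stay on the atoms that brought them: the methyl group on N3, the cyano group on C5, the cyclopropyl group on C6. In the ring, C1 stands between the two substituted carbons C5 and C6, and C2 stands between N3 and C6. C1 and C2, each with two hydrogens, are the two methylene carbons of the ring. C5 and C6 are drawn with a defined configuration. The transition state of this step has the exo shape.

Counted from the complex of the two partners, the energies are electronic, at B3LYP-D3(BJ)/def2-SVP in the gas phase; how far a bond has come is measured by the share made of its change in Wiberg bond order from end to end of the path. This step's barrier is 5.5 kcal/mol and its reaction energy -46.6 kcal/mol. At the saddle point C5-C1 measures 2.42 Å (bond order 0.27) and C2-C6 measures 2.35 Å (bond order 0.30). At the saddle point the two forming bonds have come 27% of their way on the mean; its class, 258 steps computed alike, has a median of 27%, with eight of ten from 20% to 30%: this step lies inside that span. Up to a reaction energy of -43.0 kcal/mol, their median, these steps make up the more downhill half, with saddle points at a median of 26%; the other half at 27%: within a point of each other: in this class the two halves do not part; this step is of the more downhill half. Its class beside two others computed alike, in the order of their median reaction energies; each gives that median and the median of how far the bonds have come at the saddle points: this step's class, 258 steps: -43.0 kcal/mol, 27%; a four-electron ring opening of a 2H-oxete, 209 steps: -27.6 kcal/mol, 48%; a cheletropic loss of sulfur dioxide from a 3-sulfolene to a diene, 408 steps: +1.1 kcal/mol, 54%. Within 7 points of the median of this step's class: there lie eight of ten or more of its steps, and so much a next step of the class has to allow for. For steps of this kind the more reliable ωB97M-V/def2-TZVP puts the reaction energy about 9 kcal/mol lower than B3LYP-D3(BJ)/def2-SVP does, which would make it about -56 kcal/mol for this step. At ωB97M-V/def2-TZVP the median reaction energy for this step's class would be about -52 kcal/mol in place of -43.0 kcal/mol. At ωB97M-V/def2-TZVP the median reaction energy for the cheletropic loss of sulfur dioxide from a 3-sulfolene to a diene would be about +14 kcal/mol in place of +1.1 kcal/mol.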